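`CC(C)(C)[C:6]1=[C:1](C)[CH2:7][CH:3]=[CH:8][CH2:5]1>>CC(C)(C)[c:6]1[c:1](C)[cH:7][cH:3][cH:8][cH:5]1.[H][H]`

`C[C:1]1=[C:6](c2ccco2)[CH2:5][CH:8]=[CH:3][CH2:7]1>>C[c:1]1[c:6](-c2ccco2)[cH:5][cH:8][cH:3][cH:7]1.[H][H]`

The pair shown is made of two reactions of a single class: each time, from left to right as drawn, a loss of dihydrogen from a cyclohexa-1,4-diene to an arene.

One group separates the two reactions: C6 carries a tert-butyl group in the tert-butyl member and a 2-furyl group in the 2-furyl member. The left-hand side of each reaction holds a single molecule, a six-membered carbon ring with double bonds at C6-C1 and C3-C8, a methyl group on C1, and two methylene carbons, C5 and C7. The right-hand side holds two molecules: dihydrogen and an arene whose adjacent ring atoms C1 and C6 bear the methyl group and the varied group. In both members, the right-hand side has the H5-H7 bond, which the left-hand side lacks, and the bonds H5-C5 and C7-H7 are gone. In the ring, C5-C6, C5-C8, C1-C7 and C7-C3, drawn single on the left-hand side, gain double-bond character; C6-C1 and C3-C8, drawn double there, are arene ring bonds on the right-hand side. The varied group is bonded to C6 on both sides. C6 bears no hydrogen and stands next to C5, a carbon whose bond to hydrogen breaks. C1 stands between C6 and C7, the other such carbon.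

A reaction energy is, for both members, the difference between the separate, relaxed molecules of the two sides, left-hand side subtracted from right-hand side; only the level changes; the reaction energies stay electronic and in the gas phase; lower means more negative or less positive, and a lower member is named only where the two differ by more than 1.0 kcal/mol; at neither level is a structure relaxed again: reactants and products stand as optimised at B3LYP-D3(BJ)/def2-SVP.

At M06-2X/def2-TZVP the reaction energy of the tert-butyl member is -1.6 kcal/mol and that of the 2-furyl member 0.1 kcal/mol; the difference comes to 1.7 kcal/mol, and the lower value belongs to the tert-butyl member.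

At ωB97M-V/def2-TZVP the tert-butyl member shows a reaction energy of -0.2 kcal/mol, the 2-furyl member one of 1.5 kcal/mol; the tert-butyl member's reaction energy is the lower of the two, by 1.7 kcal/mol.

On paper, the 2-furyl member's reaction forwards and the tert-butyl member's backwards add up to an exchange, whose energy is the 2-furyl member's reaction energy less the tert-butyl member's.

The shifts from M06-2X/def2-TZVP to ωB97M-V/def2-TZVP are +1.4 kcal/mol (the tert-butyl member) and +1.4 kcal/mol (the 2-furyl member); the difference is +1.7 kcal/mol both times: unchanged to the tenth.

For 107 counted pairs from 71 reactions of the class, 0.1 kcal/mol is the median size of a difference's change, 1.5 kcal/mol that of a reaction energy's shift; in eight pairs out of ten the change is 0.2 kcal/mol or less; for the 45 pairs that can be ranked at M06-2X/def2-TZVP, the ranking at ωB97M-V/def2-TZVP is the same in 43, reversed in none and too close to call in 2; this pair was itself counted for the class.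

On a further pair from this class, carry the difference at M06-2X/def2-TZVP over unchanged; eight times out of ten the difference at ωB97M-V/def2-TZVP lies within 0.2 kcal/mol of that; of the 45 ranked pairs the ranking survives in 43; a difference changes by 0.1 kcal/mol in the median, a reaction energy on its own shifts by 1.5 kcal/mol: at least twice as much; agreement between the two settings is counted; the accuracy of either level is a separate matter.

In this pair the difference is the same to the tenth at both settings, within the rule's 0.2 kcal/mol; and the tert-butyl member keeps the lower reaction energy from M06-2X/def2-TZVP to ωB97M-V/def2-TZVP.

How often such an estimate holds was counted on some computed cases of the class; for further cases it may hold less often.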